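Exam question: in the step `F[C:9]F.C[C:8](C)=[CH:6]Br>>C[C:8]1(C)[C:9](F)(F)[C@H:6]1Br`, what is each molecule, and which bonds between the labelled atoms are made and which are lost? As drawn, from left to right, this step is an addition of a singlet carbene to an alkene (cyclopropanation). The answer starts at C9: C9-C8 and C9-C6 are the two new bonds, both made by that one carbon. C8-C6 drops to a single bond, and no bond breaks. On the left stand two molecules. One is difluorocarbene, in which C9 carries two fluorine atoms and has no other neighbour. The other is a bromoalkene: C8 bears two methyl groups and is doubly bonded to C6, which bears one bromine atom and one hydrogen. On the right stands one molecule, a cyclopropane whose three ring atoms are C8, C9 and C6, with C6 drawn as a stereocentre of defined configuration. The two levels differ in how the energy is computed, not in the structures: the geometries are those of B3LYP-D3(BJ)/def2-SVP; electronic energies in the gas phase are used throughout; by reaction energy is meant the difference between the separate, relaxed molecules of the two sides. This step's reaction energy is -51.8 kcal/mol at B3LYP-D3(BJ)/def2-SVP and -46.6 kcal/mol at ωB97M-V/def2-TZVP; that is a shift of +5.2 kcal/mol. In this class, with 134 steps counted, the shift has a median of +5.1 kcal/mol, eight of ten from +3.1 kcal/mol to +5.7 kcal/mol; this step, one of those counted, lies inside that span. As to a further step of the class, the class's rule gives that step's reaction energy at ωB97M-V/def2-TZVP as the one at B3LYP-D3(BJ)/def2-SVP plus 5.1 kcal/mol, give or take 2.0 kcal/mol, that span's farthest reach from its median; what the margin covers is the shift's spread among the counted steps, not the error of either level. Applied to this step, the rule turns -51.8 kcal/mol into -46.7 kcal/mol (plus 5.1 kcal/mol); at ωB97M-V/def2-TZVP the calculation gives -46.6 kcal/mol; the two values lie 0.1 kcal/mol apart, inside the margin.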